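In `C[Si](C)(C)C/[CH:9]=[CH:3]/[CH2:1][N:8]=[N+:6]=[N-:2]>>C[Si](C)(C)C[C@@H:9]([CH:3]=[CH2:1])[N:2]=[N+:6]=[N-:8]`, the bond to make is N2-C9 and the bond to break is N8-C1. As drawn, from left to right, this step is a [3,3]-sigmatropic shift of an allylic azide (Winstein rearrangement).

What is the reactant? It is an open-chain molecule with a trimethylsilyl group on a methylene carbon, and that methylene carbon is joined to C9. The silicon atom carries three methyl groups and stands outside the reacting atoms. C9 and C3 are the two alkene carbons, each bearing one hydrogen, and their two carbon substituents stand trans across the double bond as drawn. C3 is joined to C1, a methylene carbon, and C1 bears the azide group through N8.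

How is the azide group drawn? Its three nitrogens run N8, N6, N2. N8 is the atom bonded to carbon and has no formal charge, N6 in the middle carries a positive formal charge, and N2 at the free end carries a negative one. N6-N2 and N8-N6 are drawn as double bonds on both sides of the arrow.

Which carbon does N2 reach? It bonds to C9, the other end of the three-carbon unit C1, C3, C9, while N8 is lost from C1. In the same step, C1-C3 rises to a double bond and C3-C9 drops to a single bond.

What is new in the product? C9 is a stereocentre bearing one hydrogen, the trimethylsilylmethyl group, a vinyl group made of C3 and C1, and the azide group through N2. N8 is the free end of the azide group and carries the negative formal charge.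

Counted from the reactant at its lowest located minimum: electronic energies, gas phase, geometries from B3LYP-D3(BJ)/def2-SVP throughout. The barrier of this step: 24.5 kcal/mol at B3LYP-D3(BJ)/def2-SVP; 21.5 kcal/mol at B3LYP-D3(BJ)/def2-TZVP; the move, -3.0 kcal/mol. In its class, 46 steps computed alike, the same change comes to -2.2 kcal/mol in the median and to between -2.6 kcal/mol and -1.6 kcal/mol in eight of ten: this step lies under the lower end of that span. Add the class's median to a barrier at B3LYP-D3(BJ)/def2-SVP: in eight of ten or more of these steps the sum lay within 0.6 kcal/mol of the barrier at B3LYP-D3(BJ)/def2-TZVP; on a next step of the class allow for as much. This step's own sum, 22.3 kcal/mol, misses its barrier at B3LYP-D3(BJ)/def2-TZVP by 0.8 kcal/mol: more than the allowance; without the median added the miss is 3.0 kcal/mol; this step is itself among the 46 steps counted.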